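Let us put on the board what the forecaster could see and what it could not. It had two drawings. The reactant `O=[C:7](O)[C:4](O)(O)[C:9](O)=[CH2:8]` was one. The product `O=[C:7](O)[CH2:8][C:9](O)=[C:4](O)O` was the other. It also had the four bonds that change, and the method. It had no number from the calculation.

We read the drawings ourselves. In the reactant the carboxyl carbon C7 is bonded to C4, which also carries two hydroxyl groups. C4 is bonded to C9, which bears one hydroxyl group and a double bond to the methylene carbon C8. Between reactant and product C4-C7 breaks and C8-C7 forms. C8-C9 drops to a single bond, and C4-C9 rises to a double bond. No hydrogen changes its place. The reacting atoms C7, C4, C9 and C8 make a ring of four atoms at the transition state.

Now the forecaster's reasoning. The forecaster pictured C7 bridging C4 and C8 at the saddle point, with both bonds to C7 expected to be long and partial. The forecaster judged the carboxyl carbon a poor migrating group, since it mistakenly thought that this carbon would offer no low-lying orbital to ease the bridging, when in fact the carbon has the π* orbital of its C=O. The forecaster reasoned that the breaking bond would be a strong single bond between two carbons. It thought that the hydroxyl groups on C4 and on C9 would help somewhat, but it expected the cost to remain. The forecaster argued that the bonds made and broken are of one type and that the two sides should be close in stability. The forecaster concluded that the transition state would be roughly symmetric and central, and it guessed that the breaking bond would be slightly the shorter of the two.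

What does the saddle point look like in the calculation? We find C4-C7 at 1.80 Å and C8-C7 at 1.79 Å at the transition state. A word on conventions: the bond orders are of Wiberg's kind, in the IAO basis and the charges are IAO charges, at B3LYP-D3(BJ)/def2-SVP on the data set's geometries. The calculation gives C4-C7 with a bond order of 0.57 at the transition state and C8-C7 with a bond order of 0.60. For the two bonds of the three-carbon frame it gives C8-C9 with a bond order of 1.15 and C4-C9 with a bond order of 1.02. On how far each bond to C7 has come: C4-C7 has made 36% of its change in bond order, and C8-C7 has made 62% of its change in bond order. For the pair: the two forming and breaking bonds have made 49% of their change in bond order on average. The charges that the calculation gives are a charge of 0.46 e on C7, a charge of -0.37 e on C8 and a charge of 0.27 e on C4.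

Now we need energies, and we fix the convention: what follows is electronic energy at B3LYP-D3/TZVP in the gas phase wherever nothing else is named, with each barrier counted from the reactant as the data set optimised it on its own. The energies are the RGD1 data set's own, at B3LYP-D3/TZVP; the set assigned the saddle point to this reaction with a trained classifier and reports no path followed from it at a DFT level; bond orders and charges are ours, at B3LYP-D3(BJ)/def2-SVP on the data set's geometries. The data set lists this step in the opposite direction: the side told here as the reactant is the one that it lists as the product, and the barrier told here is counted from the data set's own energies of the saddle point and of that side.

How high is the saddle point? The calculation gives a barrier in electronic energy at B3LYP-D3/TZVP in the gas phase (above the reactant as the data set optimised it on its own) that comes to 65.6 kcal/mol. Between the two sides it gives a -8.3 kcal/mol reaction energy in electronic energy at B3LYP-D3/TZVP in the gas phase (between the molecules of the two sides, each as the data set optimised it on its own). For the way back it gives a reverse barrier of 73.8 kcal/mol in electronic energy at B3LYP-D3/TZVP in the gas phase (above the product as the data set optimised it on its own).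

We go down the board item by item. On the height: the blind forecast of 40.0 kcal/mol for the barrier in electronic energy at B3LYP-D3/TZVP in the gas phase (above the reactant as the data set optimised it on its own) lies 25.6 kcal/mol under the calculated value. On the breaking bond: the blind forecast of 2.10 Å for C4-C7 at the transition state is 0.30 Å longer than the calculated value. On the forming bond: the forecast of 2.20 Å for C8-C7 is 0.41 Å longer than the calculated value. On the look of the saddle point: the blind forecast that the transition state would be central holds: this is a central transition state.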